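Start with what sits at the reacting atoms in the drawing: `CC(=O)[CH:1]=[N+:5]=[N-:4].CCOC(=O)C[C:9]#[CH:7]>>CCOC(=O)C[C:9]1=[CH:7][C@@H:1](C(C)=O)[N:5]=[N:4]1`. The left-hand molecule is a diazo ketone. Its carbon C1 carries one hydrogen and an acetyl group and is double-bonded to N5, which bears the positive charge, while the end nitrogen N4 bears the negative charge. The other molecule is a terminal alkyne. C7 is the open end of its triple bond and carries one hydrogen. C9, the inner alkyne carbon, carries a methylene group, and that methylene leads on to the ethyl ester group. When the two molecules meet, two bonds form: C1 joins C7 in the new bond C1-C7, and N4 joins C9 in the new bond N4-C9. No bond breaks as drawn. C1-N5 drops to a single bond, and C7-C9 drops to a double bond. The product holds a new ring of five atoms. In it, C1 is a saturated carbon and a stereocentre as drawn, C7 and C9 are the two ends of the ring's carbon-carbon double bond, and N5 and N4 are neutral.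

The numbers of 31 reactions of our own computing, each, as drawn, a 1,3-dipolar cycloaddition of a diazo compound to an alkyne, stand together on a card (a summary in numbers, counted over reactions of one class) of this reaction's class; these reactions all pair a diazo compound with a terminal alkyne; the card takes, of each reaction, the path that bonds the substituted carbon of the alkyne to the nitrogen end of the dipole. The level is ωB97M-V/def2-TZVP//B3LYP-D3(BJ)/def2-SVP in the gas phase, the energies are electronic, and a barrier counts from the separated molecules. Eight of ten barriers of the card lie between 10.4 kcal/mol and 18.7 kcal/mol; the median is 15.5 kcal/mol. With each member left out in turn, the median of the others misses its barrier by 2.5 kcal/mol on the mean and comes within two kcal/mol for 55% of them. Made without this reaction, the estimate is 15.6 kcal/mol. The calculation on this reaction itself puts the barrier at 15.4 kcal/mol. This reaction's barrier falls inside the span of eight of ten of the card's barriers. At 0.2 kcal/mol too high, the estimate's miss is smaller than the card's mean error of 2.5 kcal/mol. At the saddle point, eight of ten of the card's reactions show C1-C7 at 2.17 Å to 2.25 Å; estimate 2.23 Å, calculation 2.19 Å; eight of ten of the card's reactions show N4-C9 at 2.26 Å to 2.41 Å; estimate 2.36 Å, calculation 2.27 Å.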